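Start with the azide `CS(=O)(=O)[N:1]=[N+:8]=[N-:9]`. N1 carries the methylsulfonyl group: it is bonded to a sulfur atom that also bears a methyl group and two oxygen atoms. N8 stands between N1 and N9 with a formal positive charge, and N9 is the terminal nitrogen with a formal negative charge.

In the alkyne `[CH:5]#[C:6]C(=O)OCC`, C6 and C5 are joined by the triple bond. C6 bears the ethyl ester group through its carbonyl carbon, and C5 bears a hydrogen atom.

The two molecules combine as drawn: `CS(=O)(=O)[N:1]=[N+:8]=[N-:9].CCOC(=O)[C:6]#[CH:5]>>CCOC(=O)[c:6]1[n:1](S(C)(=O)=O)[n:8][n:9][cH:5]1`. As drawn, from left to right, this step is a 1,3-dipolar cycloaddition of an azide to an alkyne. Two bonds form, N1-C6 and N9-C5. The drawn product holds a five-membered ring with three nitrogen atoms and two carbon atoms. Going round the ring, the atoms run C6, N1, N8, N9, C5 and back to C6. N1 keeps the methylsulfonyl group, C6 keeps the ethyl ester group and C5 keeps its hydrogen atom, so the two substituted ring atoms stand side by side. Every atom of both reactants stays in the product.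

For the energies that come up, unless something else is named, barriers are counted from the complex of the two partners and given in electronic energy, in the gas phase, at B3LYP-D3(BJ)/def2-SVP. For the bonds, the charges are IAO charges and the bond orders are of Wiberg's kind, in the IAO basis. Along the path the bonds change in one stage.

Where does the transition state lie on the stretch in which N1-C6 and N9-C5 form? The transition state is reached at 33% of the stretch of the path in which the bonds change.

How high is that transition state? The calculation finds a barrier that comes to 20.0 kcal/mol above the complex of the two partners, in electronic energy at B3LYP-D3(BJ)/def2-SVP in the gas phase. Beside it stands a barrier that comes to 24.6 kcal/mol above the complex of the two partners, in electronic energy at ωB97M-V/def2-TZVP//B3LYP-D3(BJ)/def2-SVP in the gas phase.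

Is the transition state early or late when judged by the bond orders? Early or late is judged here by the bond orders: on average the two forming bonds have come 24% of their way at the transition state (early under 40%, late over 60%), which makes it early; the place on the way, in per cent of the stretch, is a second measure.

The ring of N1, N8, N9, C5 and C6 is the thing to follow from here. How do N1-C6 and N9-C5 stand once the path has passed the transition state? 52% of the way along the stretch of the path in which the bonds change, the electronic energy at B3LYP-D3(BJ)/def2-SVP in the gas phase lies 13.9 kcal/mol above the complex of the two partners; N1-C6 measures 2.03 Å (bond order 0.48), N9-C5 measures 1.82 Å (0.67).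

And how do N1-C6 and N9-C5 stand at the close of that stretch? 100% of the way along that stretch, the energy lies at -43.3 kcal/mol; N1-C6 measures 1.45 Å (bond order 1.14), N9-C5 measures 1.39 Å (1.28).

At 100% of that stretch the path is not yet at its end: the energy there lies 16.2 kcal/mol above the minimum at the product end of the path. The step has a reaction energy that comes to -59.5 kcal/mol between the minima at the two ends of the path, in electronic energy at B3LYP-D3(BJ)/def2-SVP in the gas phase.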